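`C[Si](C)(C)[C@H:8]([CH:4]=[CH2:1])[O:7][C:9](C)=[CH2:3]>>C[Si](C)(C)/[CH:8]=[CH:4]\[CH2:1][CH2:3][C:9](C)=[O:7]`

`C[C@@H:8]([CH:4]=[CH2:1])[O:7][C:9](C)=[CH2:3]>>C/[CH:8]=[CH:4]\[CH2:1][CH2:3][C:9](C)=[O:7]`

One class holds both reactions shown: taken from left to right as drawn, either one is a Claisen-type [3,3]-sigmatropic rearrangement of an allyl vinyl or allyl aryl ether, sulfide or amine.

The trimethylsilyl member and the methyl member share the same six labelled atoms, C1, C3, C4, O7, C8 and C9, and the same bond changes among them. On the left-hand side of each stands an ether. O7 links C9, which also carries a methyl group and a double bond to the methylene end C3, with C8. C8 is joined to C4, and C4 has a double bond to the methylene end C1. On the right-hand side of each stands an open-chain ketone, with a carbon chain running C9, C3, C1, C4, C8 and with O7 on C9 as the carbonyl oxygen. The new bond C3-C1 forms, and O7-C8 breaks. C9-O7 rises to a double bond, and so does C8-C4. C3-C9 drops to a single bond, and so does C4-C1. The one group changed is the group on C8: trimethylsilyl in the trimethylsilyl member, methyl in the methyl member. On both sides it sits directly on C8, an atom whose bonds change.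

Two reaction energies within 1.0 kcal/mol of each other are too close to call; otherwise the more negative one is named as the lower; for both members the reaction energy is taken between the reactant and the product, each at its lowest located minimum, right-hand side less left-hand side; reactants and products keep their gas-phase structures, and the solvent model is applied to these in a single-point calculation; only the medium changes; the reaction energies stay electronic and at B3LYP-D3(BJ)/def2-SVP.

In the gas phase the trimethylsilyl member shows a reaction energy of -21.9 kcal/mol, the methyl member one of -19.8 kcal/mol: a difference of 2.1 kcal/mol, and the trimethylsilyl member lies lower.

In a conductor-like polarizable continuum model of acetonitrile the reaction energy of the trimethylsilyl member is -23.1 kcal/mol and that of the methyl member -21.2 kcal/mol: the trimethylsilyl member is lower in reaction energy by 1.9 kcal/mol.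

The difference, the methyl member's reaction energy less the trimethylsilyl member's, is what a formal exchange would cost or give: the methyl member's reaction forwards together with the trimethylsilyl member's backwards.

Putting the conductor-like model of acetonitrile in place of the gas phase shifts the trimethylsilyl member's reaction energy by -1.2 kcal/mol and the methyl member's by -1.4 kcal/mol; the difference was +2.1 kcal/mol and becomes +1.9 kcal/mol: a change of 0.2 kcal/mol.

The count for this class covers 1,477 pairs built from 1,515 reactions: 0.5 kcal/mol is the median size of a difference's change, 1.1 kcal/mol that of a reaction energy's shift; in eight pairs out of ten the change is 1.1 kcal/mol or less; a lower member is named in the gas phase in 1,083 pairs; in the conductor-like model of acetonitrile that member stays lower in 952, gives way in none, and the call is too close in 131; this pair is part of that count.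

If a further pair from the class is to be judged, carry the difference in the gas phase over unchanged; eight times out of ten the difference in the conductor-like model of acetonitrile lies within 1.1 kcal/mol of that; the ranking is kept in 952 of 1,083 ranked pairs; for a single reaction energy the median shift is 1.1 kcal/mol, two times the difference's 0.5 kcal/mol or more; what is measured is the change of medium, not the error of the continuum model.

Carried over unchanged, this pair's difference would be off by 0.2 kcal/mol, within the 1.1 kcal/mol allowed; the ranking is the same both times: the trimethylsilyl member lies lower in the gas phase and in the conductor-like model of acetonitrile.

How often such an estimate holds was counted on some computed cases of the class; for further cases it may hold less often.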